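Which groups sit on or next to the reacting atoms? The reaction as drawn is `O=[C:5]1[CH:1]=[C:4](C(F)(F)F)[CH2:2]1>>O=[C:5]=[CH:1][C:4](C(F)(F)F)=[CH2:2]`. The left side holds a four-membered ring of carbon atoms: C5, C1, C4 and C2. C5 carries the carbonyl oxygen. C1 carries one hydrogen. C4 carries the trifluoromethyl group. C2 is a methylene carbon with two hydrogens.

What joins what in that ring? The ring's double bond lies between C1 and C4. C5 is bonded to C1 and to C2, and C2 is bonded to C4, which closes the ring. The trifluoromethyl group therefore stands on a carbon of the double bond, and that carbon has C1 and C2 as its ring neighbours. The carbonyl carbon C5 has the same two atoms, C1 and C2, as its ring neighbours.

What stands on the right side? An open chain, with no ring left. C5 is doubly bonded to the oxygen and doubly bonded to C1, and these three atoms make up the ketene unit. C1 carries its one hydrogen and has a single bond to C4. C4 carries the trifluoromethyl group and has a double bond to C2, which is now a methylene end.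

The step drawn here, read from left to right, is an electrocyclic ring opening of a cyclobutenone to a vinylketene.

Which bonds change between these two structures? One molecule goes over into one molecule, and one bond breaks: C5-C2 breaks. No new bond forms between separate atoms. The other changes lie in the bonds that remain. C5-C1 rises to a double bond. C4-C2 rises to a double bond. C1-C4 drops to a single bond.

Where do the groups stand with respect to these changes? The two ends of the breaking bond are C5, with its carbonyl oxygen, and C2, with its two hydrogens. The trifluoromethyl group sits on neither end. It sits on C4, the atom bonded to C2 and to C1, and each of those two bonds at C4 is among the bonds that change. The hydrogen on C1 is the one substituent on that atom, which lies between C5 and C4.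

Energies are electronic, at B3LYP-D3(BJ)/def2-SVP in the gas phase, counted from the minimum at the reactant end of the path; how far a bond has come means the share made of its change in Wiberg bond order between the path's two ends. 25.4 kcal/mol is the barrier, -5.9 kcal/mol the reaction energy. The saddle point in numbers: C5-C2 2.10 Å (bond order 0.45). The breaking bond has come 55% of its way at the saddle point; the 632 steps of its class computed alike show a median of 59%, eight of ten between 56% and 63%: this step lies at the lower edge of that span, within a point of its end. These steps split at their median reaction energy, -1.5 kcal/mol: the half with the lower reaction energies has its saddle points at a median of 58%, the other half at 60%: in this class the bonds have come less far at the saddle points of the steps with the lower reaction energies; this step is of the half with the lower reaction energies. Its class beside two others computed alike, in the order of their median reaction energies; each gives that median and the median of how far the bonds have come at the saddle points: a 1,3-dipolar cycloaddition of an azide to an alkyne, 145 steps: -66.6 kcal/mol, 22%; a [2+2] cycloaddition of two ketenes to a cyclobutane-1,3-dione, 68 steps: -27.8 kcal/mol, 39%; this step's class, 632 steps: -1.5 kcal/mol, 59%. On a next step of this step's class allow for 4 points to either side of the class's median: eight of ten or more of its steps lie within that; less far the lower that next step's reaction energy.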